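The forecaster could see the structures, the two bonds that change, the level and the medium, and it could see none of the computed numbers. Drawn out, the step is `C([N:4](CCC[CH2:1][Br:2])Cc1nn(C)cn1)c1nn(cn1)C>>C(c1ncn(C)n1)[N+:4]1(Cc2nn(C)cn2)CCC[CH2:1]1.[Br-:2]`. What happens here is a displacement of bromide by an amine of the same chain, which closes a ring. N4 carries two identical groups, each a methylene joined to a methylated triazole ring. Its third group is a chain of four carbons with Br2 on the terminal carbon, C1. N4-C1 forms and C1-Br2 breaks. The product holds a new five-membered ring, with a formal positive charge on its nitrogen, and the bromine leaves as a separate anion.

The forecaster reasoned that charge separation would be the main cost, since a neutral molecule gives a cation and an anion in the gas phase. It reasoned that bromide should be a good leaving group, and that a primary carbon should be open to attack. The forecaster thought the four-carbon tether should hold the nitrogen lone pair close to C1 with little loss of entropy. It argued that the electron-poor rings would make N4 a weaker nucleophile than a simple trialkylamine, and that their hydrogens might help stabilise the departing bromide. The forecaster concluded that the cost of separating charge would keep the barrier up despite the favourable ring closure. It pictured a late, strongly polarised transition state. It reasoned that the carbon-bromine bond should be greatly stretched for advanced ionisation, and that the forming nitrogen-carbon bond should be fairly short.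

Now to the calculation, and to the question a synthetic chemist asks next: how high is the climb?

Both energies and geometries rest on OrbMol v2 (a neural network potential). Gas-phase free energy (low modes after Grimme, 298 K, 1 atm) is meant, measured from the reactant-side minimum. Closing the ring meets a 22.6 kcal/mol barrier. The blind guess of 26.0 kcal/mol for the barrier lay 3.4 kcal/mol too high. The overall step has a reaction energy of 2.7 kcal/mol, between the path's two minima, where the products stay together as an ion pair. The path was followed from one starting conformer.

Next come the two bonds themselves. The bond orders are of Wiberg's kind, by GFN2-xTB. The pair shows a bond order of 0.55 for C1-Br2 in the transition state and a bond order of 0.31 for N4-C1. By these bond orders, the transition state lies earlier than the forecaster pictured. Take the bond to bromine, which has C1-Br2 of length 1.96 Å at the reactant end. The same bond shows a C1-Br2 length of 2.50 Å in the transition state. The forecast of 2.55 Å for C1-Br2 lay 0.05 Å too long. The new ring bond has N4-C1 of length 1.53 Å at the path's end, beside N4-C1 at 2.08 Å at the saddle point. The forecast of 2.05 Å for N4-C1 was 0.03 Å too short. The potential approximates ωB97M-V/def2-TZVPD. The reaction energy is uphill only because nothing solvates the ions in the gas phase: in a polar solvent such a ring closure runs downhill, to the ammonium salt.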